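`CC(=O)O[C:2]([CH:8]=[CH2:5])=[CH2:6].CC(=O)OC[CH:9]=[O:1]`

Let us start with what sits around the reacting atoms. On the diene, C2 carries an acetoxy group through oxygen, and its neighbour C6 is a bare methylene end. The other end, C5, is also a methylene, joined to C8, which bears one hydrogen. On the aldehyde, C9 holds one hydrogen and an acetoxymethyl group, and O1 is the carbonyl oxygen. Here is the step we want on the board: `CC(=O)O[C:2]([CH:8]=[CH2:5])=[CH2:6].CC(=O)OC[CH:9]=[O:1]>>CC(=O)OC[C@H:9]1[CH2:5][CH:8]=[C:2](OC(C)=O)[CH2:6][O:1]1`.

The step drawn here, read from left to right, is a hetero-Diels-Alder reaction of a diene with a heterodienophile.

Two bonds form, C5-C9 and C6-O1, and a six-membered ring closes through O1. C8-C2 rises to a double bond, while C5-C8, C2-C6 and C9-O1 each drop to a single bond.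

How hard should that be? The forecaster reasoned that a plain aldehyde would be a poor dienophile. It thought the acetoxymethyl group on C9 would help slightly by induction. It expected the functional to give the compact transition state some stabilization. For the reaction energy, the forecaster reasoned that two pi bonds would be traded for two sigma bonds. It expected a smaller gain than in an all-carbon case because the carbonyl pi bond should be strong. The forecaster thought the loss of diene conjugation would cost something as well.

Now we need a yardstick: here the level is ωB97M-V/def2-TZVP//B3LYP-D3(BJ)/def2-SVP in the gas phase, energies are told in electronic energy and a barrier is measured from the separated molecules, save where something else is named. The calculation gives a 23.7 kcal/mol barrier at ωB97M-V/def2-TZVP//B3LYP-D3(BJ)/def2-SVP in the gas phase, in electronic energy, above the separated molecules. The blind forecast of 27.0 kcal/mol for the barrier in electronic energy above the separated molecules at ωB97M-V/def2-TZVP//B3LYP-D3(BJ)/def2-SVP in the gas phase proved 3.3 kcal/mol too high.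

That is the bottom rung of a ladder of energies for one and the same saddle point. The next rung carries a 25.6 kcal/mol barrier at ωB97M-V/def2-TZVP//B3LYP-D3(BJ)/def2-SVP in the gas phase, in electronic energy with zero-point energy, above the separated molecules. Then we reach a 24.8 kcal/mol barrier at ωB97M-V/def2-TZVP//B3LYP-D3(BJ)/def2-SVP in the gas phase, in enthalpy, above the separated molecules. The rung after that holds a 39.1 kcal/mol barrier at ωB97M-V/def2-TZVP//B3LYP-D3(BJ)/def2-SVP in the gas phase, in free energy (harmonic, 1 atm), above the separated molecules.

The treatment of low modes after Grimme gives each vibration an entropy between that of a harmonic oscillator and that of a free rotor, closer to the rotor the softer the vibration, while zero-point energy and enthalpy stay harmonic. That treatment brings a 40.0 kcal/mol barrier at ωB97M-V/def2-TZVP//B3LYP-D3(BJ)/def2-SVP in the gas phase, in free energy (low modes after Grimme, 1 atm), above the separated molecules. Changing the standard state leaves us with a 37.2 kcal/mol barrier at ωB97M-V/def2-TZVP//B3LYP-D3(BJ)/def2-SVP in the gas phase, in free energy (harmonic, 1 M), above the separated molecules. The low-mode treatment on that same standard state gives a 38.1 kcal/mol barrier at ωB97M-V/def2-TZVP//B3LYP-D3(BJ)/def2-SVP in the gas phase, in free energy (low modes after Grimme, 1 M), above the separated molecules.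

From where do we count? A second starting point gives a 29.0 kcal/mol barrier at ωB97M-V/def2-TZVP//B3LYP-D3(BJ)/def2-SVP in the gas phase, in electronic energy, above the complex of the two partners. Its companion is a 32.8 kcal/mol barrier at ωB97M-V/def2-TZVP//B3LYP-D3(BJ)/def2-SVP in the gas phase, in free energy (harmonic, 1 atm), above the complex of the two partners.

Now for the distance between the two zeros themselves. Counted from the complex of the two partners the barrier in electronic energy at B3LYP-D3(BJ)/def2-SVP in the gas phase is 7.5 kcal/mol higher than counted from the separated molecules. One caution: in a basis of this size each partner borrows the other's basis functions once the two are close, which lowers the complex and the transition state by a few kcal/mol against the separated molecules (basis-set superposition).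

Where does the step lead? The calculation places it at a reaction energy of -29.3 kcal/mol at ωB97M-V/def2-TZVP//B3LYP-D3(BJ)/def2-SVP in the gas phase, in electronic energy, between the separate, relaxed molecules of the two sides. For the energy of the whole step, the blind forecast of -18.0 kcal/mol for the reaction energy in electronic energy between the separate, relaxed molecules of the two sides at ωB97M-V/def2-TZVP//B3LYP-D3(BJ)/def2-SVP in the gas phase proved 11.3 kcal/mol too high. The path itself has a reaction energy of -20.4 kcal/mol at ωB97M-V/def2-TZVP//B3LYP-D3(BJ)/def2-SVP in the gas phase, in electronic energy, between the minima at the two ends of the path. The geometry level has a reaction energy of -17.4 kcal/mol at B3LYP-D3(BJ)/def2-SVP in the gas phase, in electronic energy, between the minima at the two ends of the path.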